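`CO[B:1](OC)[CH2:8][C:3]#[C:5]c1ccco1.[CH2:7]=[O:2]>>CO[B:1](OC)[O:2][CH2:7][C:5](c1ccco1)=[C:3]=[CH2:8]`

`CO[B:1](OC)[CH2:8][C:3]#[C:5]c1cccnc1.[CH2:7]=[O:2]>>CO[B:1](OC)[O:2][CH2:7][C:5](c1cccnc1)=[C:3]=[CH2:8]`

Taken from left to right as drawn, each of the two reactions is a propargylboration of an aldehyde, in which the far end of the triple bond takes the carbonyl carbon over a ring of six.

The 2-furyl member and the 3-pyridyl member share one partner on the left-hand side, formaldehyde, with the double bond O2-C7. The other partner has the same boron end in both: B1 carries two methoxy groups and the methylene carbon C8, and C8 is joined to C3, which is triple-bonded to C5. On the right-hand side of each reaction stands a single molecule. In it, B1 carries three oxygen atoms, two from the methoxy groups and the third O2; O2 is joined to C7, C7 is joined to C5, and C5, C3 and C8 form an allene with a methylene end at C8. C5-C7 forms as a new bond, B1-O2 forms as a new bond, and C8-B1 breaks. C3-C8 rises to a double bond, C5-C3 drops to a double bond, and O2-C7 drops to a single bond. The one group that is changed stands on C5. In the 2-furyl member it is a furan ring of five atoms, joined through the ring carbon next to the ring oxygen. In the 3-pyridyl member it is a pyridine ring of six atoms, joined through a ring carbon with one further ring carbon between it and the ring nitrogen. On both sides of each reaction, the ring is bonded directly to C5, an atom whose bonds change: an alkyne end on the left-hand side, an allene end bonded to C7 on the right-hand side.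

Structures are not part of the comparison: reactants and products are the gas-phase ones in both media; a difference of 1.0 kcal/mol or less is too close to call; above that, the lower reaction energy is the more negative or less positive one; both reaction energies are defined alike: the difference between the separate, relaxed molecules of the two sides, with the left-hand side subtracted; only the medium changes; the reaction energies stay electronic and at B3LYP-D3(BJ)/def2-SVP.

In the gas phase, -51.4 kcal/mol is computed as the reaction energy of the 2-furyl member, -49.6 kcal/mol as that of the 3-pyridyl member, so that the 2-furyl member lies 1.8 kcal/mol lower.

Taken in a conductor-like polarizable continuum model of acetonitrile, the reaction energy is -48.3 kcal/mol in the 2-furyl member's case and -46.9 kcal/mol in the 3-pyridyl member's; the difference comes to 1.4 kcal/mol, and the lower value belongs to the 2-furyl member.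

The 3-pyridyl member's reaction energy less the 2-furyl member's equals the energy of an exchange on paper, in which the 3-pyridyl member's reaction runs forwards and the 2-furyl member's backwards.

As the medium changes, the 2-furyl member's reaction energy shifts by +3.1 kcal/mol, the 3-pyridyl member's by +2.7 kcal/mol: the difference goes from +1.8 kcal/mol to +1.4 kcal/mol, a change of 0.4 kcal/mol.

In this class, where 37 pairs of 41 reactions are counted, the median sizes are 3.5 kcal/mol for the shift of a reaction energy and 0.4 kcal/mol for the change of a difference; in eight pairs out of ten the change stays at 0.8 kcal/mol or less; 26 pairs can be ranked in the gas phase, and in the conductor-like model of acetonitrile the ranking is unchanged in 26, reversed in none and lost, as too close, in none; the pairs counted for the class include this pair.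

For a pair of the class that was not counted, take the difference as it stands in the gas phase and use that value in the conductor-like model of acetonitrile: eight pairs out of ten stay within 0.8 kcal/mol; of the 26 ranked pairs the ranking survives in 26; single reaction energies are shifted at least twice as much, 3.5 kcal/mol against 0.4 kcal/mol in the median; agreement between the two settings is counted; the accuracy of the continuum model is a separate matter.

Carried over unchanged, this pair's difference would be off by 0.4 kcal/mol, within the 0.8 kcal/mol allowed; the ranking is the same both times: the 2-furyl member lies lower in the gas phase and in the conductor-like model of acetonitrile.

How often such an estimate holds was counted on some computed cases of the class; for further cases it may hold less often.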